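The bonds at stake stand in `C[N:7]([Cl:4])[B-:3]1([c:1]2cc(F)cc(F)c2)OCCO1>>C[N:7]([B:3]1OCCO1)[c:1]1cc(F)cc(F)c1.[Cl-:4]`: C1-N7 forms, C1-B3 breaks and N7-Cl4 breaks. One bond has to be made and two have to be broken, and a careful reader asks what else must be known before saying anything about the height of that step. The carbon C1 starts on B3 and ends on N7, and Cl4 ends as a free chloride ion. In the reactant B3 carries a formal negative charge and holds four bonds; in the product it carries no formal charge and holds three. N7 keeps its methyl group throughout. The ring that holds the two oxygens has five atoms as drawn, and it stays closed in all six members.

What differs from member to member? The one thing that varies is the group on B3, and C1 is the ring carbon of that group. Compare `C[N:7]([Cl:4])[B-:3]1([c:1]2cccnc2)OCCO1` with `C[N:7]([Cl:4])[B-:3]1([c:1]2ccc([N+](=O)[O-])cc2)OCCO1`: one has a nitrogen inside its six-membered ring, the other a nitro group outside it. The place of the change gives the groups. The 3-cyanophenyl and 3-chlorophenyl members carry one group two ring bonds from C1, and the 3,5-difluorophenyl member carries two such groups. The 3-pyridyl member has its ring nitrogen two ring bonds from C1. The 4-nitrophenyl and 4-chlorophenyl members carry their group three ring bonds from C1, straight across the ring. Chlorine stands in both places, and that gives one pair worth watching.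

Two things are open. How high is the barrier for each member, and what else at the saddle point differs from member to member alongside it?

Any height needs a stated reference, and here energies are given in electronic energy at ωB97M-V/def2-TZVP//B3LYP-D3(BJ)/ma-def2-SVP (with p functions on hydrogen) in a conductor-like polarizable continuum model of tetrahydrofuran and a barrier is counted from the reactant at its lowest located minimum, unless something else is named; the geometries were optimised in that medium too. The pair to set side by side at the start is 3,5-difluorophenyl and 3-pyridyl: the barrier in electronic energy above the reactant at its lowest located minimum at ωB97M-V/def2-TZVP//B3LYP-D3(BJ)/ma-def2-SVP (with p functions on hydrogen) in a conductor-like polarizable continuum model of tetrahydrofuran for the 3,5-difluorophenyl member, 23.2 kcal/mol, and that for the 3-pyridyl member, 22.3 kcal/mol, are about the same. The 4-nitrophenyl and 3-cyanophenyl members make the next pair: the barrier in electronic energy above the reactant at its lowest located minimum at ωB97M-V/def2-TZVP//B3LYP-D3(BJ)/ma-def2-SVP (with p functions on hydrogen) in a conductor-like polarizable continuum model of tetrahydrofuran for the 4-nitrophenyl member, 23.3 kcal/mol, and that for the 3-cyanophenyl member, 22.9 kcal/mol, are about the same. That leaves the two chlorine members, one for each place. The 3-chlorophenyl ring comes with a barrier for the 3-chlorophenyl member of 22.1 kcal/mol in electronic energy above the reactant at its lowest located minimum at ωB97M-V/def2-TZVP//B3LYP-D3(BJ)/ma-def2-SVP (with p functions on hydrogen) in a conductor-like polarizable continuum model of tetrahydrofuran. The 4-chlorophenyl ring comes with a barrier for the 4-chlorophenyl member of 21.7 kcal/mol in electronic energy above the reactant at its lowest located minimum at ωB97M-V/def2-TZVP//B3LYP-D3(BJ)/ma-def2-SVP (with p functions on hydrogen) in a conductor-like polarizable continuum model of tetrahydrofuran. Across all six, the calculation finds a range of 1.6 kcal/mol between the lowest and the highest value of the barrier in electronic energy above the reactant at its lowest located minimum at ωB97M-V/def2-TZVP//B3LYP-D3(BJ)/ma-def2-SVP (with p functions on hydrogen) in a conductor-like polarizable continuum model of tetrahydrofuran in the series.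

The next thing to know is where on the path the saddle point stands, and talk of how far a bond has come needs its scale: charges are IAO charges and bond orders are Wiberg bond orders in the IAO basis, at B3LYP-D3(BJ)/ma-def2-SVP (with p functions on hydrogen). The transition state is early in all six members. Which of the three bonds has moved the furthest? N7-Cl4 is further along than C1-N7 at the transition state of the 3,5-difluorophenyl member, and at the transition state of the 3,5-difluorophenyl member, C1-B3 is less advanced than N7-Cl4. That saddle point holds C1-N7 at 2.16 Å at the transition state of the 3,5-difluorophenyl member and N7-Cl4 at 2.43 Å.

Does one distance differ from member to member alongside the barrier? Take C1-B3, the bond that ties the ring to boron. The optimised structures have C1-B3 at 1.73 Å at the transition state of the 4-chlorophenyl member, C1-B3 at 1.74 Å at the transition state of the 3-chlorophenyl member and C1-B3 at 1.74 Å at the transition state of the 3-pyridyl member. The other three members stand at C1-B3 at 1.75 Å at the transition state of the 3-cyanophenyl member, C1-B3 at 1.76 Å at the transition state of the 3,5-difluorophenyl member and C1-B3 at 1.76 Å at the transition state of the 4-nitrophenyl member.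

One atom's charge is still to be asked about: what does the migrating carbon carry at the saddle point? Three of the members have -0.08 e on C1 at the transition state of the 3-pyridyl member, -0.06 e on C1 at the transition state of the 4-chlorophenyl member and -0.05 e on C1 at the transition state of the 3-chlorophenyl member. The remaining three have -0.05 e on C1 at the transition state of the 3-cyanophenyl member, -0.03 e on C1 at the transition state of the 3,5-difluorophenyl member and -0.02 e on C1 at the transition state of the 4-nitrophenyl member.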